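A: The forecaster could see the structures of both sides, the bonds that change, the level and the medium, and it could see no computed number. This is the step: `CCO/N=C1\CCN(c2c(F)cc3c(=O)c([C:4](=O)[O-:7])cn(C4CC4)c3c2F)C[C@]1(C)CNC.[CH3:1][Br:2]>>CCO/N=C1\CCN(c2c(F)cc3c(=O)c([C:4](=O)[O:7][CH3:1])cn(C4CC4)c3c2F)C[C@]1(C)CNC.[Br-:2]`

B: What can be read straight off that drawing?

A: The substrate bears its formal negative charge on O7 of the carboxylate group, whose carbon is C4. Bromomethane has C1 bonded to three hydrogens and to Br2. Between the two sides, O7-C1 forms and C1-Br2 breaks. In the product, C4 carries a methyl ester group, and bromide stands as a separate anion.

A: The step drawn here, read from left to right, is a displacement of halide from an alkyl halide by a carboxylate.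

B: What did the forecaster make of the height of this step?

A: The forecaster pictured O7 attacking C1 from the side opposite Br2. The forecaster reasoned that the charge was shared over two oxygens and, mistakenly, that it spread into the fluorinated ring (resonance in fact keeps it within the carboxylate group), so the nucleophile should be only moderately strong. It expected the electronic energy of the saddle point to lie only a little above the separated molecules. The forecaster argued that joining two species at standard pressure would add an entropy cost on top of that.

B: And the two changing bonds?

A: The forecaster judged the step clearly exothermic, and it concluded that the transition state should be somewhat early. It expected O7-C1 to be well longer than a finished ester bond. It expected C1-Br2 to be stretched, with both bonds substantially present.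

B: Then on to the calculation. What is its footing?

A: The setting, unless another is named: free energy (low modes after Grimme, 1 atm), OrbMol v2, the gas phase, with a barrier measured from the separated molecules. Trained on ωB97M-V/def2-TZVPD data, the neural network potential OrbMol v2 supplied geometries and energies; only one starting conformer was followed.

B: How high is the step?

A: The reactants face a barrier of 14.8 kcal/mol. The blind forecast of 12.0 kcal/mol for the barrier came out 2.8 kcal/mol too low.

B: Now the new bond. What separates O7 from C1 at the saddle point?

A: The optimised structure has an O7-C1 distance of 2.01 Å at the transition state. The forecast of 2.03 Å for O7-C1 came out 0.02 Å too long, which counts as a hit. The product has an O7-C1 distance of 1.44 Å at the product end of the path.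

B: How much bonding does the saddle point carry?

A: By bond order is meant the Wiberg bond order from GFN2-xTB, by charge the GFN2-xTB charge, on the potential's geometries. The transition state carries an O7-C1 bond order of 0.32 at the transition state and a C1-Br2 bond order of 0.58. Beside these two stands a C4-O7 bond order of 1.41.

B: And the length of C1-Br2?

A: The reactant side has a C1-Br2 distance of 1.97 Å at the reactant end of the path. The saddle point has a C1-Br2 distance of 2.38 Å at the transition state. The forecast of 2.30 Å for C1-Br2 came out 0.08 Å too short, which counts as a hit.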